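The drawing first: `c12ccccc1O/C(C(N2C)=O)=C\c1sc(cc1)/[CH:9]=[CH:7]/C(N1CCCC1)=O.o1[cH:3][cH:8][cH:5][cH:2]1>>c1ccc2N(C)C(/C(=C/c3ccc([C@H:9]4[C@H:7](C(N5CCCC5)=O)[C@@H:2]5[CH:5]=[CH:8][C@H:3]4O5)s3)Oc2c1)=O`. The substrate has a thiophene ring with two arms. On one side sits C9, double-bonded to C7, and C7 carries a pyrrolidine amide. On the other side an exocyclic double bond runs to a six-membered ring that holds a carbonyl, a methylated ring nitrogen and a ring oxygen, and that ring is fused to a benzene ring. The furan is a five-membered ring whose oxygen is flanked by C3 and C2, with C8 bonded to C3 and C5 bonded to C2. C9-C3 and C7-C2 form as new bonds. In the product the furan oxygen bridges C2 and C3. C9-C7 falls to a single bond, C8-C5 becomes double, and C3-C8 and C5-C2 each drop to a single bond.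

This is a Diels-Alder reaction.

The forecaster was shown the drawings, the changing bonds, the method and what was asked, but no number. The forecaster reasoned that the amide should be a weak acceptor because the pyrrolidine nitrogen would donate into its carbonyl. The forecaster judged the thiophene arm with its distant ring carbonyl to be the main electron sink. Bonding of C2 to C7 should then spread charge or radical character from C9 through the thiophene into that carbonyl. Bonding at C9 would instead place charge next to the poorer amide. The forecaster thought that conjugation with the ring should make C9 resist pyramidalisation. The forecaster concluded that C7-C2 should be clearly shorter than C9-C3 in the transition state. The forecaster reasoned that the extra substituent at C9 and the lost conjugation should raise the barrier above that of simple furan additions to acrylic acceptors. The extended acceptor should lower it only partly.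

Now the calculation. Barriers are counted from the two partners' complex, in gas-phase electronic energy. The source of the structures and energies is OrbMol v2, a neural network potential. The potential was fitted to ωB97M-V with def2-TZVPD. A small network trained on similar steps at the potential's target DFT level corrected both geometries and energies.

This step carries a barrier that comes to 26.8 kcal/mol. The blind forecast of 27.0 kcal/mol for the barrier was 0.2 kcal/mol too high. For the overall step the computation shows an energy of reaction of -4.4 kcal/mol, from start to end of the path. Just one starting arrangement and conformer of the partners was followed.

Next, the transition state itself. Bond orders (Wiberg) and charges stem from GFN2-xTB. The two new bonds stand at a C9-C3 bond order of 0.38 in the transition state and a C7-C2 bond order of 0.35. The old alkene bond shows a C9-C7 bond order of 1.38. Around the furan ring come a C3-C8 bond order of 1.30, a C8-C5 bond order of 1.55 and a C5-C2 bond order of 1.31.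

Now the distances. The new bonds come out as a C9-C3 distance of 1.56 Å at the path's product end and a C7-C2 distance of 1.56 Å at the path's product end. The saddle point has a C9-C3 separation of 2.06 Å. The forecast of 2.40 Å for C9-C3 ended up 0.34 Å too long. The other new bond shows C7-C2 at 2.15 Å at the transition state. The forecast of 2.05 Å for C7-C2 proved 0.10 Å too short. The guess that C7-C2 would be the shorter new bond in the transition state did not hold. The carbonyl group on the alkene lies under the diene (endo), and the other approach is not told here.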